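`C[C:9](=[O:6])[N:8](C(F)F)[Si:1](C)(C)C>>C/[C:9]([O:6][Si:1](C)(C)C)=[N:8]\C(F)F`

`C[C:9](=[O:6])[N:8](C(F)(F)F)[Si:1](C)(C)C>>C/[C:9]([O:6][Si:1](C)(C)C)=[N:8]\C(F)(F)F`

Taken from left to right as drawn, the one reaction is a 1,3-shift of a silyl group from nitrogen to oxygen and so is the other.

Both reactions use the same working parts: an acetyl unit whose carbonyl carbon is C9, with O6 and N8 attached to it, and a trimethylsilyl group with Si1 at its centre. On the left-hand side of the difluoromethyl member and of the trifluoromethyl member stands an amide with silicon on its nitrogen: C9 is double-bonded to O6 and single-bonded to N8, and Si1 is bonded to N8. On the right-hand side of each stands a silyl imidate. The bookkeeping is the same for both members: Si1-O6 is the new bond, Si1-N8 is lost, C9-O6 drops to a single bond, and N8-C9 rises to a double bond.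

One group is changed from one member to the other, and it is the group on N8. The difluoromethyl member has a hydrogen and two fluorines on that group's carbon; the trifluoromethyl member has three fluorines there. On the left-hand side the group shares N8 with Si1 and C9, and on the right-hand side with C9 alone. On both sides, then, it sits directly on an atom whose bonds change.

For both members the reaction energy is taken between the reactant and the product, each at its lowest located minimum, right-hand side less left-hand side; a difference of 1.0 kcal/mol or less is too close to call; above that, the lower reaction energy is the more negative or less positive one; in the solvent model no structure is relaxed again: reactants and products stand as optimised in the gas phase; the reaction energies compared are electronic ones, from the single level B3LYP-D3(BJ)/def2-SVP.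

In the gas phase the difluoromethyl member shows a reaction energy of 3.5 kcal/mol, the trifluoromethyl member one of -1.5 kcal/mol; the difference comes to 5.0 kcal/mol, and the lower value belongs to the trifluoromethyl member.

In a conductor-like polarizable continuum model of toluene the reaction energy of the difluoromethyl member is 4.1 kcal/mol and that of the trifluoromethyl member -1.5 kcal/mol: a difference of 5.6 kcal/mol, and the trifluoromethyl member lies lower.

Run the trifluoromethyl member's reaction forwards and the difluoromethyl member's backwards, on paper: the energy of that exchange is the trifluoromethyl member's reaction energy less the difluoromethyl member's.

The shifts from the gas phase to the conductor-like model of toluene are +0.6 kcal/mol (the difluoromethyl member) and 0.0 kcal/mol (the trifluoromethyl member); the difference was -5.0 kcal/mol and becomes -5.6 kcal/mol: a change of 0.6 kcal/mol.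

From 160 reactions of this class 216 pairs were formed and counted: signs aside, the median is 1.1 kcal/mol for a reaction energy's shift and 0.2 kcal/mol for a difference's change, and 0.3 kcal/mol bounds the change in eight pairs out of ten; 95 pairs can be ranked in the gas phase, and in the conductor-like model of toluene the ranking is unchanged in 88, reversed in none and lost, as too close, in 7; this pair is part of that count.

If a further pair from the class is to be judged, the difference in the gas phase is kept as the estimate in the conductor-like model of toluene, with 0.3 kcal/mol either way covering eight cases out of ten; the lower member stays the lower in 88 of 95 pairs that can be ranked; one reaction energy alone shifts by 1.1 kcal/mol in the median, at least double the 0.2 kcal/mol of a difference; what is measured is the change of medium, not the error of the continuum model.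

In this pair the difference changes by 0.6 kcal/mol, outside the rule's 0.3 kcal/mol; and the trifluoromethyl member keeps the lower reaction energy from the gas phase to the conductor-like model of toluene.

How often such an estimate holds was counted on some computed cases of the class; for further cases it may hold less often.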